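`O=[S@:8]1[CH2:6][CH:7]=[CH:1][C@H:3](c2ccc(F)cc2)[O:4]1>>O=[S:8]=[O:4].Fc1ccc(/[CH:3]=[CH:1]/[CH:7]=[CH2:6])cc1`

`O=[N+]([O-])c1cccc([C@H:3]2[CH:1]=[CH:7][CH2:6][S@:8](=O)[O:4]2)c1>>O=[N+]([O-])c1cccc(/[CH:3]=[CH:1]/[CH:7]=[CH2:6])c1.O=[S:8]=[O:4]`

Read from left to right, both reactions drawn here are of one class: each is a retro-hetero-Diels-Alder loss of sulfur dioxide from a sultine to a diene.

The two structures differ in a single group, the aryl group on C3: a 4-fluorophenyl group in the 4-fluorophenyl member, a 3-nitrophenyl group in the 3-nitrophenyl member. The ring of each sultine holds six atoms: S8, C6, C7, C1, C3 and O4. S8 carries an oxygen outside the ring and is bonded to the methylene carbon C6 and to the ring oxygen O4. C7 and C1 are joined by the ring's carbon-carbon double bond, and C3 is bonded to C1, to O4 and to the aryl group.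

The bond changes as drawn are shared by both members. Two bonds break, C6-S8 and C3-O4, and the ring opens into two molecules. C7-C1 drops to a single bond. C6-C7 rises to a double bond, C1-C3 rises to a double bond, and O4-S8 rises to a double bond.

The varied group sits directly on C3, an atom that loses a bond, C3-O4. Within that group, the fluorine stands para to the ring carbon bonded to C3, and the nitro group stands meta to it; neither is bonded to a reacting atom.

Each member gives sulfur dioxide, built from S8, O4 and the oxygen outside the ring, and a diene: the chain C3, C1, C7, C6, with a methylene end at C6, the aryl group on C3 and the C1-C3 double bond drawn trans.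

The level and the medium stay the same throughout: B3LYP-D3(BJ)/def2-SVP, in the gas phase; for either member a barrier is the height above the reactant at its lowest located minimum; gaps of 1.0 kcal/mol or less are left uncalled; one set of geometries, from B3LYP-D3(BJ)/def2-SVP, serves both kinds of energy, and the harmonic frequencies come from there too; a free energy here means 298.15 K and an ideal gas at 1 atm for every molecule.

In electronic energy one finds a barrier of 15.2 kcal/mol for the 4-fluorophenyl member and of 15.9 kcal/mol for the 3-nitrophenyl member; at 0.7 kcal/mol apart the two are too close to call.

The barriers in free energy are 13.8 kcal/mol for the 4-fluorophenyl member and 15.1 kcal/mol for the 3-nitrophenyl member, a gap of 1.3 kcal/mol with the 4-fluorophenyl member as the lower.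

The change from electronic energy to free energy moves the 4-fluorophenyl member's barrier by -1.4 kcal/mol and the 3-nitrophenyl member's by -0.8 kcal/mol: the gap (the 3-nitrophenyl member's barrier less the 4-fluorophenyl member's) goes from +0.7 kcal/mol to +1.3 kcal/mol and so moves by 0.6 kcal/mol.

For the 240 pairs counted in this class, which 221 reactions make up, the same change of the kind of energy moves a barrier by 2.0 kcal/mol in the median and a pair's gap by 0.3 kcal/mol, sizes without sign; eight of ten gaps move by 0.6 kcal/mol or less; among the 117 pairs with a called gap in electronic energy the order is the same in free energy for 109, the other way round for none and too close to call for 8; the count holds this pair too.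

Where a further pair of the class comes in, the gap in electronic energy carries over to free energy as it is, within 0.6 kcal/mol in eight cases of ten; against a gap's 0.3 kcal/mol, a barrier's own median move is 2.0 kcal/mol: twice as much or more; none of these numbers says how accurate the harmonic treatment is.

Here the gap moves by 0.6 kcal/mol and so lies within the 0.6 kcal/mol that eight of ten keep; too close to call in electronic energy, the pair's order is called in free energy: the 4-fluorophenyl member has the lower barrier.

How often such an estimate holds was counted on some computed cases of the class; for further cases it may hold less often.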